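Look at the two reactants as drawn before you think about any energy. The hydrogen member is `C[C:2](N)([CH:3]=O)[CH2:8][CH3:7]`, the methyl member is `C[C:2](N)([CH:3]=O)[CH:8](C)[CH3:7]`. In both, C2 carries a methyl group, an amino group, the formyl carbon C3 and the carbon C8. C8 in turn holds the methyl carbon C7. What has to happen between reactant and products? C7-C3 forms, C2-C3 breaks, C8-C7 breaks, and C2-C8 rises to a double bond. The products are an enamine and acetaldehyde, `CC=O`. The four reacting atoms form a ring of four at the transition state.

Where does the one change sit? Directly on C8, an atom that gives up one bond. In one member C8 bears a hydrogen at that position, in the other a methyl group.

What would you say from the structures alone? The forecaster reasoned that C8 would carry partial unsaturation at the saddle point, and it reasoned that an alkyl group there should stabilise it by donating electron density. The forecaster argued that the new double bond would have one more substituent, which should stabilise the product and with it the saddle point. It thought that a bond at a secondary carbon should stretch more readily. The forecaster expected the extra group on C8 to take back some of this gain in the tight ring, but it expected the gain to remain. The forecaster therefore expected the methyl member to have the lower barrier by a small margin.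

A word on conventions comes now: what follows is electronic energy at B3LYP-D3/TZVP in the gas phase wherever nothing else is named, with each barrier counted from the reactant as the data set optimised it on its own. The energies are the RGD1 data set's own, at B3LYP-D3/TZVP; the set assigned each saddle point to its reaction with a trained classifier and reports no path followed from any of them at a DFT level; bond orders and charges are ours, at B3LYP-D3(BJ)/def2-SVP on the data set's geometries. Which member, then? The blind forecast that the methyl member would have the lower barrier holds: the barrier in electronic energy at B3LYP-D3/TZVP in the gas phase (above the reactant as the data set optimised it on its own) for the methyl member, 78.8 kcal/mol, is lower than that for the hydrogen member, 86.7 kcal/mol. On the size of the difference, the barrier in electronic energy at B3LYP-D3/TZVP in the gas phase (above the reactant as the data set optimised it on its own) of the methyl member lies 7.9 kcal/mol below that of the hydrogen member. Set beside that, the blind forecast of 1.5 kcal/mol for the gap by which the methyl member would lie below the other, both barriers taken in electronic energy at B3LYP-D3/TZVP in the gas phase (above the reactant as the data set optimised it on its own), came out 6.4 kcal/mol too small.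

Now put the two saddle points side by side. For everything on how far a bond has changed, the bond orders are of Wiberg's kind, in the IAO basis, at B3LYP-D3(BJ)/def2-SVP on the data set's geometries. The group stands on C8. The bond to ask about at once is C8-C7. Here the two members are about the same in the C8-C7 distance and the share of its change in bond order that C8-C7 has made, all at the transition state.

What about the bond that forms? The optimised structures show that C7-C3 at the transition state of the methyl member, 1.95 Å, is shorter than that bond at the transition state of the hydrogen member, 2.01 Å. As for its share, C7-C3 has made 47% of its change in bond order at the transition state of the hydrogen member, and C7-C3 has made 52% of its change in bond order at the transition state of the methyl member.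

That leaves C2-C3, the bond that breaks at the other side of the ring. In the calculation C2-C3 at the transition state of the hydrogen member, 1.75 Å, is longer than that bond at the transition state of the methyl member, 1.66 Å. In bond order, the share of its change in bond order that C2-C3 has made at the transition state of the hydrogen member, 38%, is larger than that at the transition state of the methyl member, 24%. Within each member you can also compare bonds: C8-C7 is further along than C2-C3 at the transition state of the hydrogen member, and C8-C7 is further along than C2-C3 at the transition state of the methyl member. On the position of the saddle point, the transition state is central in both members.

Where do the two steps come out? The computed values are a reaction energy for the hydrogen member of 13.9 kcal/mol in electronic energy at B3LYP-D3/TZVP in the gas phase (between the molecules of the two sides, each as the data set optimised it on its own), and beside it a reaction energy for the methyl member of 12.9 kcal/mol in electronic energy at B3LYP-D3/TZVP in the gas phase (between the molecules of the two sides, each as the data set optimised it on its own).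

Which distance at the transition state goes with the barrier in this pair?

In this pair the lower barrier in electronic energy at B3LYP-D3/TZVP in the gas phase goes with the shorter C2-C3 distance at the transition state.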